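In `C[C:4]#[C:5][CH2:6][CH2:3]C` the triple bond C4-C5 carries a methyl group on C4 and the methylene carbon C6 on C5. C6 holds the hydrogen H6 and is joined to C3, a methylene carbon that bears the terminal methyl group. The products are `C[C-:4]=[C:5]=[CH+:6]` and `C[CH3:3]`. Reading one side against the other, C3-C6 breaks and C6-H6 breaks, while C3-H6 forms, so the hydrogen moves from C6 to the departing ethyl carbon and ethane leaves. The remaining four-carbon fragment is drawn with a positive formal charge on C6 and a negative one on C4, with C5 between them. In the drawings C5-C4 drops to a double bond and C6-C5 rises to a double bond. At the saddle point C3, C6 and H6 form a three-membered ring of reacting atoms, and the change at C5-C4 lies outside that ring. The saddle point and the minima on both sides were optimised at B3LYP-D3(BJ)/def2-SVP; every other level enters as a single point on those structures. How high is the barrier for expelling ethane in this way, and how does the number differ from one level to another? For what comes next, energies are given in electronic energy at B3LYP-D3(BJ)/def2-SVP in the gas phase, unless something else is named, and a barrier is counted from the minimum at the reactant end of the path. At the geometry's own level the computed climb is a barrier in electronic energy above the minimum at the reactant end of the path at B3LYP-D3(BJ)/def2-SVP in the gas phase that comes to 86.8 kcal/mol. The end of the path lies at a reaction energy of 84.2 kcal/mol in electronic energy between the minima at the two ends of the path at B3LYP-D3(BJ)/def2-SVP in the gas phase. What does the level lacking the dispersion term give? The single points yield a barrier in electronic energy above the minimum at the reactant end of the path at B3LYP/def2-SVP//B3LYP-D3(BJ)/def2-SVP in the gas phase that comes to 86.8 kcal/mol. For this pair, set against B3LYP-D3(BJ)/def2-SVP, B3LYP/def2-SVP//B3LYP-D3(BJ)/def2-SVP moves the barrier, counted from the minimum at the reactant end of the path, by 0.0 kcal/mol, which counts as about the same, both in electronic energy in the gas phase. The next level on the same structures gives a barrier in electronic energy above the minimum at the reactant end of the path at M06-2X/def2-TZVP//B3LYP-D3(BJ)/def2-SVP in the gas phase that comes to 93.0 kcal/mol, beside a reaction energy of 89.2 kcal/mol in electronic energy between the minima at the two ends of the path at M06-2X/def2-TZVP//B3LYP-D3(BJ)/def2-SVP in the gas phase. As for the shift, set against B3LYP-D3(BJ)/def2-SVP, M06-2X/def2-TZVP//B3LYP-D3(BJ)/def2-SVP raises the barrier, counted from the minimum at the reactant end of the path, by 6.2 kcal/mol, both in electronic energy in the gas phase. The remaining level returns a barrier in electronic energy above the minimum at the reactant end of the path at ωB97M-V/def2-TZVP//B3LYP-D3(BJ)/def2-SVP in the gas phase that comes to 92.0 kcal/mol, with a reaction energy of 86.3 kcal/mol in electronic energy between the minima at the two ends of the path at ωB97M-V/def2-TZVP//B3LYP-D3(BJ)/def2-SVP in the gas phase. Set against B3LYP-D3(BJ)/def2-SVP, ωB97M-V/def2-TZVP//B3LYP-D3(BJ)/def2-SVP raises the barrier, counted from the minimum at the reactant end of the path, by 5.2 kcal/mol, both in electronic energy in the gas phase.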